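A: Start with the bonds. In `C[C:8](C)=[N:9][C:3](N)=[CH2:1]` one new bond is needed: C8-C1 forms, joining the methylene end to the carbon that bears the two methyl groups. Nothing has to break outright.
B: And the bonds in between?
A: C3-C1 drops to a single bond. C3-N9 rises to a double bond. C8-N9 drops to a single bond. The amino group stays on C3 throughout, and the product is `C[C:8]1(C)[N:9]=[C:3](N)[CH2:1]1`.
B: So C1, C3, N9 and C8 are all that takes part. What does that mean at the saddle point?
A: There the reacting atoms form a ring of four atoms. The saddle point and the minima on both sides of it were optimised at B3LYP-D3(BJ)/def2-SVP; the other levels are single points on those structures.
B: Then my questions are these. How high is the barrier at the level of the geometries? What do the other two levels give for the same step? And how much does the number move between them?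
A: A convention before any energy: what follows is electronic energy at B3LYP-D3(BJ)/def2-SVP in the gas phase wherever nothing else is named, with each barrier counted from the minimum at the reactant end of the path.
B: Good. The barriers, then, one level after another.
A: For the closing of the ring, the calculation gives a 35.5 kcal/mol barrier in electronic energy above the minimum at the reactant end of the path at B3LYP-D3(BJ)/def2-SVP in the gas phase.
B: Next level.
A: The calculation gives a 37.5 kcal/mol barrier in electronic energy above the minimum at the reactant end of the path at M06-2X/def2-TZVP//B3LYP-D3(BJ)/def2-SVP in the gas phase.
B: And the third?
A: There the calculation gives a 35.8 kcal/mol barrier in electronic energy above the minimum at the reactant end of the path at ωB97M-V/def2-TZVP//B3LYP-D3(BJ)/def2-SVP in the gas phase.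
B: What about the energy between the two ends of the path?
A: At the level of the geometries the calculation gives a reaction energy in electronic energy between the minima at the two ends of the path at B3LYP-D3(BJ)/def2-SVP in the gas phase that comes to 0.7 kcal/mol. The second level yields a reaction energy in electronic energy between the minima at the two ends of the path at M06-2X/def2-TZVP//B3LYP-D3(BJ)/def2-SVP in the gas phase that comes to -1.0 kcal/mol. The third yields a reaction energy in electronic energy between the minima at the two ends of the path at ωB97M-V/def2-TZVP//B3LYP-D3(BJ)/def2-SVP in the gas phase that comes to -2.8 kcal/mol.
B: Now the shifts of the barrier, in the same order of levels.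
A: According to the calculation, going from B3LYP-D3(BJ)/def2-SVP to M06-2X/def2-TZVP//B3LYP-D3(BJ)/def2-SVP, in electronic energy in the gas phase, raises the barrier, counted from the minimum at the reactant end of the path, by 1.9 kcal/mol.
B: And for the remaining level?
A: According to the calculation, going from B3LYP-D3(BJ)/def2-SVP to ωB97M-V/def2-TZVP//B3LYP-D3(BJ)/def2-SVP, in electronic energy in the gas phase, moves the barrier, counted from the minimum at the reactant end of the path, by 0.2 kcal/mol, which counts as about the same.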